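`[CH2:8]=[S+:7][O-:1].C[C:3]#[C:2]C`

Start with the ring of five atoms in which the bonds change, and count round it with me: C8 to S7, S7 to O1, O1 to C2, C2 to C3, and C3 back to C8. Three of those links exist already, and two do not.

Where do the atoms come from? On one side you have `[CH2:8]=[S+:7][O-:1]`. There the methylene carbon C8 carries a double bond to the positively charged sulfur S7, and S7 carries the negatively charged oxygen O1. On the other side you have `C[C:3]#[C:2]C`, with a triple bond between C3 and C2 and a methyl group on each of these two carbons.

Now read the product, `C[C:3]1=[C:2](C)[O:1][S:7][CH2:8]1`. Its ring has five atoms. Nothing has left: every atom of both partners ends up in this one molecule, and each methyl group stays on its carbon. Which links are new? Two bonds form, C8-C3 and O1-C2, so the methylene carbon ends up on C3 and the oxygen on C2. S7 gains no new partner and remains between C8 and O1. C8-S7 drops to a single bond. C3-C2, drawn triple in the partner, is drawn double in the product. The formal charges on S7 and O1 are gone from the drawing.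

That leaves three things open. Where along the path does the transition state lie? How high is the climb to it? And do C8-C3 and O1-C2 change together or one after the other?

Let us fix our terms and then walk from the reactant end. Energies are given in electronic energy at B3LYP-D3(BJ)/def2-SVP in the gas phase, unless something else is named, and a barrier is counted from the complex of the two partners. Also, by bond order is meant the Wiberg bond order in the IAO basis.

Put your eye on the two contacts between the partners, the one from C8 to C3 and the one from O1 to C2. At 25% of the stretch of the path in which the bonds change the electronic energy at B3LYP-D3(BJ)/def2-SVP in the gas phase is 19.3 kcal/mol above the complex of the two partners, with C8-C3 at 2.24 Å (bond order 0.27), O1-C2 at 2.39 Å (0.18).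

Where is the top of the climb? The transition state comes at 32% of the stretch of the path in which the bonds change. Judged by how far the bond changes have come, the transition state is early.

And how high is that top? The climb comes out as a barrier of 20.1 kcal/mol in electronic energy above the complex of the two partners at B3LYP-D3(BJ)/def2-SVP in the gas phase. Right beside it stands a barrier of 27.0 kcal/mol in electronic energy above the complex of the two partners at ωB97M-V/def2-TZVP//B3LYP-D3(BJ)/def2-SVP in the gas phase.

Now go on past the top toward the product end, and look at the same two contacts again. At 48% of the stretch of the path in which the bonds change the electronic energy at B3LYP-D3(BJ)/def2-SVP in the gas phase is 14.4 kcal/mol above the complex of the two partners, with C8-C3 at 1.88 Å (bond order 0.67), O1-C2 at 2.18 Å (0.43).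

What about the sequence of the two new bonds? Along the path C8-C3 changes before O1-C2. You can place each of them on the path for yourself. C8-C3 is half changed at 39% of the stretch of the path in which the bonds change, and O1-C2 is half changed at 56% of that stretch.

How many stages does all of this take? In the calculation, the path has a single stage.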